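Which barrier and which transition state belong to the step `C=[C:1](/[N:5]=[CH:2]\C)[C:7](=O)[NH2:3]>>C=[C:1]=[N:5][CH2:2]C.O=[C:7]=[NH:3]`?

The forecaster saw the structures and the list of changing bonds; it saw no number of the calculation. In the reactant, C1 carries a methylene end and is joined to N5 and to the amide carbon C7. N5 is double-bonded to C2, and C2 bears a methyl group. C7 holds the oxygen and N3, and N3 holds H3. Read from the reactant to the products, C2-H3 forms, while N3-H3 and C7-C1 break. In the same step C1-N5 and C7-N3 each rise to a double bond, and C2-N5 drops to a single bond. The reacting atoms H3, N3, C7, C1, N5 and C2 make up a ring of six atoms at the transition state, with H3 passing from N3 to C2.

The forecaster reasoned that this was a concerted retro-ene fragmentation through that ring. It mistakenly thought the polarized amide hydrogen and the electrophilic C2 should ease the hydrogen transfer; a protic hydrogen and an electrophilic carbon are in fact mismatched in polarity. It judged C7-C1 to be a normal strong single bond whose cleavage would be costly, all the more with a cumulene appearing at C1 and N5. The forecaster expected the double bonds of the isocyanic acid fragment to repay part of that cost. The forecaster inferred one figure for the barrier from this balance. It expected the hydrogen to stand near the middle of its transfer and guessed a length for N3-H3 to suit. The forecaster pictured C7-C1 as considerably elongated but unbroken, and it guessed a length for that bond too. The forecaster concluded that both motions should stand near their midpoints and that the transition state should be central.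

The energy comes first. Unless something else is named, an energy here is an electronic energy at ωB97M-V/def2-TZVP on geometries from B3LYP-D3(BJ)/def2-SVP in the gas phase, and a barrier is counted from the minimum at the reactant end of the path. The balance of the whole step comes to a reaction energy of 22.5 kcal/mol in electronic energy between the minima at the two ends of the path at ωB97M-V/def2-TZVP//B3LYP-D3(BJ)/def2-SVP in the gas phase. For the climb, the calculation arrives at a 76.2 kcal/mol barrier in electronic energy above the minimum at the reactant end of the path at ωB97M-V/def2-TZVP//B3LYP-D3(BJ)/def2-SVP in the gas phase. The blind forecast of 41.0 kcal/mol for the barrier in electronic energy above the minimum at the reactant end of the path at ωB97M-V/def2-TZVP//B3LYP-D3(BJ)/def2-SVP in the gas phase came out 35.2 kcal/mol too low.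

The changing bonds come next, and bond orders are Wiberg bond orders in the IAO basis and charges are IAO charges, at B3LYP-D3(BJ)/def2-SVP. For the hydrogen on nitrogen, the optimised structures have N3-H3 at 1.01 Å at the reactant end of the path and then N3-H3 at 1.31 Å at the transition state. The forecast of 1.30 Å for N3-H3 came out 0.01 Å too short, which counts as a hit. The carbon-carbon bond that must break goes from C7-C1 at 1.52 Å at the reactant end of the path to C7-C1 at 2.19 Å at the transition state. The forecast of 2.10 Å for C7-C1 came out 0.09 Å too short, which counts as a hit. At the receiving carbon, the computed path has C2-H3 at 1.36 Å and then C2-H3 at 1.10 Å at the product end of the path.

The atoms of the departing fragment can be followed by their charges. The amide carbon has a charge of 0.42 e on C7 at the reactant end of the path and then a charge of 0.46 e on C7 at the transition state. Its nitrogen has a charge of -0.48 e on N3 at the reactant end of the path and then a charge of -0.43 e on N3 at the transition state.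

The bond orders take up the same three bonds, with C2-H3 with a bond order of 0.43, N3-H3 with a bond order of 0.44 and C7-C1 with a bond order of 0.28. The three bonds that change only in order stand with C7-N3 with a bond order of 1.65, C1-N5 with a bond order of 1.67 and C2-N5 with a bond order of 1.27. Set against the two ends of the path, C2-H3 has made 46% of its change in bond order, while N3-H3 has made 50% of its change in bond order. C7-C1 has made 70% of its change in bond order, and the three forming and breaking bonds have made 55% of their change in bond order on average. The path runs in one stage. The blind forecast that the transition state would be central holds: the transition state is central.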